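`N/[CH:7]=[C:3](\N)C[C:9](O)=[O:5]`

The bonds to be made or changed here are C9-C3, C7-O5, C3-C7 and C9-O5, all in this step: `N/[CH:7]=[C:3](\N)C[C:9](O)=[O:5]>>N[CH:7]1[O:5][C:9]2(O)C[C:3]21N`. The class of this step gathers steps that start from one molecule, drawn from a public data set and recomputed alike, in each of which, as here, a carbon-carbon bond forms, a carbon-oxygen bond forms, a carbon-carbon double bond becomes a single bond and a carbon-oxygen double bond becomes a single bond. The sorting looks at the changing bonds and at which of them share an atom, at nothing beyond in the molecule; the members hold up to 9 non-hydrogen atoms.

What do you start from? The reactant is one open chain of four carbons with a carboxylic acid at one end. C9 is the acid carbon: it bears a hydroxyl group and the carbonyl oxygen O5, and a methylene group joins it to C3. C3 carries an amino group and stands in a double bond to C7, and C7 carries a second amino group and a hydrogen. Which atoms meet? C3 meets the acid carbon across the methylene group, and C9-C3 forms; O5 meets the other alkene carbon, and C7-O5 forms. C3-C7 drops to a single bond, and C9-O5 drops to a single bond. At the saddle point the reacting atoms C3, C7, O5 and C9 form a ring of four atoms. What is new in the product? Two rings share the C9-C3 bond: a three-membered ring of C3, C9 and the methylene carbon, and a four-membered ring that holds O5. C9 now bears O5 and its hydroxyl group, C7 bears O5, its amino group and a hydrogen, and C3 bears its amino group at the shared bond.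

Electronic energies in the gas phase, barriers from the minimum at the reactant end of the path; both levels on geometries from B3LYP-D3(BJ)/def2-SVP. At B3LYP-D3(BJ)/def2-SVP this step's barrier is 63.5 kcal/mol, at ωB97M-V/def2-TZVP 61.9 kcal/mol: a move by -1.6 kcal/mol. For that change the class's median is -2.7 kcal/mol over 118 steps computed alike; eight of ten lie between -4.7 kcal/mol and -1.2 kcal/mol; this step lies inside that span. An estimate for a next step of the class computed alike: its barrier at B3LYP-D3(BJ)/def2-SVP and the class's median on top, 2.0 kcal/mol either way, for the barrier at ωB97M-V/def2-TZVP; eight of ten or more of the counted steps bear that out. Taken as it is, this step's barrier at B3LYP-D3(BJ)/def2-SVP misses the one at ωB97M-V/def2-TZVP by 1.6 kcal/mol; the class's median added gives a sum of 60.8 kcal/mol, 1.1 kcal/mol away: within the allowance. This step belongs to the 118 steps counted.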